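Let us begin with what the two paths share. Both start from the same pair of molecules. On the board we put `[CH:2]#[N+:9][NH-:6]`, a chain of three atoms: C2 stands at its end, joined to N9 by a triple bond, N9 carries a formal plus charge, and N6 carries a hydrogen and a formal minus charge. Beside it we put `C[C:4](C)=[CH:8]C1CCCC1`, where a double bond joins C4, with its two methyl groups, to C8, with its hydrogen and its cyclopentyl ring. On both paths the two ends of the chain, C2 and N6, bond to the two carbons of that double bond, and a ring closes through C2, N9, N6, C4 and C8. On both paths C4-C8 drops to a single bond, and C2-N9 is drawn triple on the left and double on the right.

The paths part over which end meets which carbon. We write the methyl-bearing carbon at carbon path as `[CH:2]#[N+:9][NH-:6].C[C:4](C)=[CH:8]C1CCCC1>>C[C:4]1(C)[CH:2]=[N:9][NH:6][C@@H:8]1C1CCCC1`. Here C2-C4 forms and N6-C8 forms, and the two methyl groups stand on the ring carbon bonded to C2. We write the methyl-bearing carbon at nitrogen path as `[CH:2]#[N+:9][NH-:6].C[C:4](C)=[CH:8]C1CCCC1>>C[C:4]1(C)[NH:6][N:9]=[CH:2][C@@H:8]1C1CCCC1`. Here C2-C8 forms and N6-C4 forms, and the two methyl groups stand on the ring carbon bonded to N6. Each path makes one new carbon-carbon bond and one new carbon-nitrogen bond.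

That leaves us three questions. How far has each new bond come at the transition state? How high is each barrier? And what, if anything, tells the two transition states apart?

We follow the new bonds by their computed orders, and bond orders are Wiberg bond orders in the IAO basis and charges are IAO charges, at B3LYP-D3(BJ)/def2-SVP. At both saddle points the reacting atoms form a ring of five atoms. Take the methyl-bearing carbon at carbon path: C2-C4 has covered 27% of the way to its product bond order at the transition state of the methyl-bearing carbon at carbon path, and N6-C8 has covered 21% of the way to its product bond order. Now the methyl-bearing carbon at nitrogen path: C2-C8 has covered 27% of the way to its product bond order at the transition state of the methyl-bearing carbon at nitrogen path, and N6-C4 has covered 21% of the way to its product bond order. Where do these saddle points stand along their paths? The transition state is early in both paths.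

Now for the heights, and one convention: unless something else is named, an energy here is an electronic energy at ωB97M-V/def2-TZVP on geometries from B3LYP-D3(BJ)/def2-SVP in the gas phase and a barrier is counted from the separated molecules. Setting the two paths side by side, the barrier in electronic energy above the separated molecules at ωB97M-V/def2-TZVP//B3LYP-D3(BJ)/def2-SVP in the gas phase on the methyl-bearing carbon at nitrogen path, 10.3 kcal/mol, and that on the methyl-bearing carbon at carbon path, 10.9 kcal/mol, are about the same. How wide is the gap? The barrier in electronic energy above the separated molecules at ωB97M-V/def2-TZVP//B3LYP-D3(BJ)/def2-SVP in the gas phase of the methyl-bearing carbon at carbon path and that of the methyl-bearing carbon at nitrogen path lie 0.6 kcal/mol apart, which counts as about the same. And the verdict on these barriers? The methyl-bearing carbon at nitrogen path and the methyl-bearing carbon at carbon path lie too close to name a winner.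

The two products are rings that carry the same groups at different positions. For the whole step, the reaction energy in electronic energy between the separate, relaxed molecules of the two sides at ωB97M-V/def2-TZVP//B3LYP-D3(BJ)/def2-SVP in the gas phase on the methyl-bearing carbon at nitrogen path, -68.6 kcal/mol, and that on the methyl-bearing carbon at carbon path, -68.1 kcal/mol, are about the same.

What sets the two transition states apart? We start at the ends of the chain: the two paths are about the same in the charge on C2 and the charge on N6, all at the transition state. The two carbons of the old double bond remain. With C2 bonding to C4 and N6 to C8, the calculation has a charge of 0.01 e on C4 at the transition state of the methyl-bearing carbon at carbon path and a charge of -0.12 e on C8. With C2 bonding to C8 and N6 to C4, the optimised structure has a charge of -0.16 e on C8 at the transition state of the methyl-bearing carbon at nitrogen path and a charge of 0.05 e on C4.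

One question remains for us at the board: how do the barriers read with the method that produced the geometries? The barrier in electronic energy above the separated molecules at B3LYP-D3(BJ)/def2-SVP in the gas phase on the methyl-bearing carbon at nitrogen path, 6.7 kcal/mol, and that on the methyl-bearing carbon at carbon path, 7.4 kcal/mol, are about the same.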